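In the reactant `CC(=O)[C:4]([CH-:7][N+:9](C)=[CH2:5])=[C:10](C)[CH3:8]`, the reacting carbon C8 is a methyl carbon on C10, which also bears a second methyl group, and C10 is joined by a double bond to C4, which carries an acetyl group. C4 is bonded to C7, a carbon with one hydrogen and a formal negative charge. C7 is bonded to N9, which has a formal positive charge and a methyl group and is joined by a double bond to the methylene carbon C5, the other reacting atom. The product is `CC(=O)/[C:4](=[CH:7]/[N:9](C)[CH3:5])[C:10](C)=[CH2:8]`. As drawn, from left to right, this step is a [1,6] shift of hydrogen from a methyl group, cis to the dipole on the far carbon of the vinyl group, to the methylene end of a vinyl azomethine ylide, giving an N-methyl-1-aminodiene. The H8-C8 bond breaks and the H8-C5 bond forms. C8-C10 rises to a double bond, and C10-C4 drops to a single bond. C4-C7 rises to a double bond, and N9-C5 drops to a single bond. New in the product are a neutral N9 bearing two methyl groups, one of them built on C5, and a terminal methylene at C8. Electronic energies in the gas phase, barriers from the reactant at its lowest located minimum; both levels on geometries from B3LYP-D3(BJ)/def2-SVP. +2.9 kcal/mol: by so much this step's barrier moves from B3LYP-D3(BJ)/def2-SVP, 2.8 kcal/mol, to B3LYP-D3(BJ)/def2-TZVP, 5.7 kcal/mol. That move has a median of +2.2 kcal/mol in its class (127 steps computed alike) and runs from +1.8 kcal/mol to +2.5 kcal/mol in eight of ten: this step lies over the upper end of that span. Take what B3LYP-D3(BJ)/def2-SVP gives for the barrier of a next step computed alike, add the class's median, and the result estimates the B3LYP-D3(BJ)/def2-TZVP barrier within an allowance of 0.4 kcal/mol: eight of ten or more of the counted steps lay inside. Before anything is added, this step's two barriers stand 2.9 kcal/mol apart; the median puts the sum at 5.0 kcal/mol, a distance of 0.7 kcal/mol: outside the allowance. This step belongs to the 127 steps counted.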